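In `c1cc(CN2[C@H](c3ccccc3C(C2)=C)C[C:7](=[CH2:4])c2ccccc2)ccc1C(=O)Nc1c(N)cccc1.C1CCC[CH:5]C1>>[CH:5]1([CH2:4][C:7](c2ccccc2)C[C@H]2c3ccccc3C(=C)CN2Cc2ccc(C(=O)Nc3c(N)cccc3)cc2)CCCCC1`, C4 is a terminal methylene carbon, double-bonded to C7 and carrying two hydrogens. C7 carries a phenyl ring and a methylene group that links it to a stereocentre. That stereocentre belongs to a six-membered ring fused to a benzene ring, and this ring also holds a nitrogen and a second methylene group attached by a double bond. The ring nitrogen bears a benzyl group with an amide at its para position, and the amide nitrogen carries an aminophenyl group. C5 is the radical carbon of the cyclohexyl radical, with one hydrogen and two ring methylene neighbours. C4-C5 is the bond that forms, and C4-C7 becomes single. In the product as drawn, C7 is the radical carbon. The step is an attack of a carbon radical at the unsubstituted end of a vinyl arene. How far apart are C4 and C5 in the transition state, and how much has C4-C7 stretched there? The computed structure has C4-C5 measuring 2.36 Å in the transition structure and a C4-C7 distance of 1.36 Å at the saddle. Beside these stand a C4-C7 distance of 1.33 Å at the reactant end of the path and a C4-C7 distance of 1.50 Å at the product end. The new bond shows C4-C5 of length 1.55 Å at the path's product end. How high is the barrier, and where does the step finish? For the energies, the scale is gas-phase free energy (298 K, 1 atm, low modes after Grimme), from the two partners' complex. Behind both energies and geometries stands the neural network potential OrbMol v2. The computation returns a 5.5 kcal/mol barrier. For the step as a whole, it gives a reaction energy of -28.4 kcal/mol, from one end of the path to the other. The start is one located arrangement of the partners, in one conformer, which need not be the lowest. The potential was trained to match ωB97M-V in def2-TZVPD.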